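`O=[S@:9]1[O:7][CH2:6][CH:2]=[CH:3][C@@H:5]1c1ccccc1Cl`

Study notes, starting from the drawing. The ring holds S9, O7, C6, C2, C3 and C5, six atoms. S9 carries a further oxygen outside the ring and is bonded to C5 and O7. C5 bears an aryl ring with chlorine ortho to the point of attachment, and C6 is a methylene next to O7. C2 and C3 share the ring's double bond.

The step as drawn: `O=[S@:9]1[O:7][CH2:6][CH:2]=[CH:3][C@@H:5]1c1ccccc1Cl>>O=[S:9]=[O:7].Clc1ccccc1/[CH:5]=[CH:3]/[CH:2]=[CH2:6]`.

As drawn, from left to right, this step is a retro-hetero-Diels-Alder loss of sulfur dioxide from a sultine to a diene.

C5-S9 breaks and C6-O7 breaks. C5-C3 and C2-C6 rise to double bonds, C3-C2 drops to a single bond, and O7-S9 rises to a double bond.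

The forecaster reasoned that the carbon-sulfur and carbon-oxygen ring bonds would be weak and readily cleaved. It expected the developing conjugation of the diene to stabilise the transition state. The forecaster argued that the aryl group would spread partial radical or cationic character at C5 and lower the barrier somewhat. The forecaster guessed its barrier from these points. For the reaction energy, the forecaster reasoned that the broken ring bonds would be repaid by a new pi bond and a strong sulfur-oxygen double bond. It expected sulfur dioxide to be a very stable product and aryl conjugation to temper the balance. The forecaster concluded that the reaction should be uphill in electronic energy.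

Barriers are counted from the reactant at its lowest located minimum; unless something else is named they are given in electronic energy, in the gas phase, at ωB97M-V/def2-TZVP//B3LYP-D3(BJ)/def2-SVP.

Bare electronic energy comes first, and the calculation gives a barrier in electronic energy above the reactant at its lowest located minimum at ωB97M-V/def2-TZVP//B3LYP-D3(BJ)/def2-SVP in the gas phase that comes to 26.2 kcal/mol. The blind forecast of 23.0 kcal/mol for the barrier in electronic energy above the reactant at its lowest located minimum at ωB97M-V/def2-TZVP//B3LYP-D3(BJ)/def2-SVP in the gas phase came out 3.2 kcal/mol too low.

Now the other kinds of energy at the same saddle point. Zero-point energy comes next, with a barrier in electronic energy with zero-point energy above the reactant at its lowest located minimum at ωB97M-V/def2-TZVP//B3LYP-D3(BJ)/def2-SVP in the gas phase that comes to 24.3 kcal/mol. Enthalpy brings a barrier in enthalpy above the reactant at its lowest located minimum at ωB97M-V/def2-TZVP//B3LYP-D3(BJ)/def2-SVP in the gas phase that comes to 24.6 kcal/mol.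

The free energy of activation is the difference in Gibbs free energy between the transition state and the reactant, the quantity that sets the rate in transition-state theory. Here the step has a barrier in free energy (harmonic, 1 atm) above the reactant at its lowest located minimum at ωB97M-V/def2-TZVP//B3LYP-D3(BJ)/def2-SVP in the gas phase that comes to 23.8 kcal/mol. Going from electronic energy to free energy (harmonic, 1 atm) at B3LYP-D3(BJ)/def2-SVP in the gas phase lowers the barrier, counted from the reactant at its lowest located minimum, by 2.4 kcal/mol. Treating the low modes differently brings a barrier in free energy (low modes after Grimme, 1 atm) above the reactant at its lowest located minimum at ωB97M-V/def2-TZVP//B3LYP-D3(BJ)/def2-SVP in the gas phase that comes to 23.9 kcal/mol. Changing the standard state brings a barrier in free energy (harmonic, 1 M) above the reactant at its lowest located minimum at ωB97M-V/def2-TZVP//B3LYP-D3(BJ)/def2-SVP in the gas phase that comes to 23.8 kcal/mol. Both changes at once bring a barrier in free energy (low modes after Grimme, 1 M) above the reactant at its lowest located minimum at ωB97M-V/def2-TZVP//B3LYP-D3(BJ)/def2-SVP in the gas phase that comes to 23.9 kcal/mol.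

Next question: where does the count start? Every barrier so far shares one zero. The second zero gives a barrier in electronic energy above the minimum at the reactant end of the path at ωB97M-V/def2-TZVP//B3LYP-D3(BJ)/def2-SVP in the gas phase that comes to 22.8 kcal/mol.

Last, where the step leads. The path has a 2.4 kcal/mol reaction energy in electronic energy between the minima at the two ends of the path at ωB97M-V/def2-TZVP//B3LYP-D3(BJ)/def2-SVP in the gas phase. The geometry method has a 4.1 kcal/mol reaction energy in electronic energy between the minima at the two ends of the path at B3LYP-D3(BJ)/def2-SVP in the gas phase. The products show a 7.5 kcal/mol reaction energy in electronic energy between the separate, relaxed molecules of the two sides at ωB97M-V/def2-TZVP//B3LYP-D3(BJ)/def2-SVP in the gas phase. The blind forecast of 4.0 kcal/mol for the reaction energy in electronic energy between the separate, relaxed molecules of the two sides at ωB97M-V/def2-TZVP//B3LYP-D3(BJ)/def2-SVP in the gas phase came out 3.5 kcal/mol too low.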